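The structures as drawn, `C/[N+:5]([CH2-:6])=[CH:7]/[C:3](C)=[O:1].COC(=O)O[CH:2]=[CH2:10]>>COC(=O)O[C@@H:2]1[CH2:6][N:5](C)[C@H:7]([C:3](C)=[O:1])[CH2:10]1`, place a substituent at several of the reacting atoms. In `C/[N+:5]([CH2-:6])=[CH:7]/[C:3](C)=[O:1]`, C7 carries the acetyl group, whose carbonyl carbon is C3 and whose oxygen is O1. C7 is double-bonded to N5, which also bears a methyl group and a formal positive charge. C6 is a methylene end bonded to N5 and carries the formal negative charge. In `COC(=O)O[CH:2]=[CH2:10]`, C2 bears the methoxycarbonyloxy group and is double-bonded to the terminal carbon C10. The new bonds are C7-C10 and C6-C2, and C10-C2 and N5-C7 each drop to a single bond. The product `COC(=O)O[C@H]1C[C@@H](C(C)=O)N(C)C1` is a five-membered ring containing one nitrogen.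

The step drawn here, read from left to right, is a 1,3-dipolar cycloaddition of an azomethine ylide to an alkene.

From the structures one would expect the acetyl group on C7 to draw negative charge onto O1 and make the ylide less reactive. The forecaster reasoned that the alkene carries no powerful withdrawing group and is only weakly activated. The barrier should therefore stand above those of strongly matched pairs. The forecaster reasoned that two pi bonds give way to two sigma bonds in a new five-membered ring. That change should make the reaction exothermic. The acetyl group was thought to lose its conjugation with the ylide, and that loss should temper the energy released.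

How high is the climb to the exo transition state, in which the acetyl carbonyl group is s-cis to the N5-C7 bond? Throughout, energies are given in electronic energy at ωB97M-V/def2-TZVP//B3LYP-D3(BJ)/def2-SVP in the gas phase and a barrier is counted from the separated molecules, unless something else is named. The calculation arrives at a barrier that comes to 5.9 kcal/mol in electronic energy above the separated molecules at ωB97M-V/def2-TZVP//B3LYP-D3(BJ)/def2-SVP in the gas phase. The blind forecast of 12.0 kcal/mol for the barrier in electronic energy above the separated molecules at ωB97M-V/def2-TZVP//B3LYP-D3(BJ)/def2-SVP in the gas phase was 6.1 kcal/mol too high.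

This bare electronic value is one of several correct answers, and the kinds of energy can now be taken in turn. Zero-point energy enters with a barrier that comes to 7.1 kcal/mol in electronic energy with zero-point energy above the separated molecules at ωB97M-V/def2-TZVP//B3LYP-D3(BJ)/def2-SVP in the gas phase. The enthalpy of activation is the heat content of the saddle point minus that of the separated molecules, with zero-point and thermal energy included. Enthalpy comes next, with a barrier that comes to 6.6 kcal/mol in enthalpy above the separated molecules at ωB97M-V/def2-TZVP//B3LYP-D3(BJ)/def2-SVP in the gas phase. Free energy then brings a barrier that comes to 20.1 kcal/mol in free energy (harmonic, 1 atm) above the separated molecules at ωB97M-V/def2-TZVP//B3LYP-D3(BJ)/def2-SVP in the gas phase. Treating the low modes after Grimme gives a barrier that comes to 21.1 kcal/mol in free energy (low modes after Grimme, 1 atm) above the separated molecules at ωB97M-V/def2-TZVP//B3LYP-D3(BJ)/def2-SVP in the gas phase. A change of standard state remains, and with harmonic modes it gives a barrier that comes to 18.2 kcal/mol in free energy (harmonic, 1 M) above the separated molecules at ωB97M-V/def2-TZVP//B3LYP-D3(BJ)/def2-SVP in the gas phase. The same change with the low modes after Grimme gives a barrier that comes to 19.2 kcal/mol in free energy (low modes after Grimme, 1 M) above the separated molecules at ωB97M-V/def2-TZVP//B3LYP-D3(BJ)/def2-SVP in the gas phase.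

The remaining question is where the step leads. The path shows a -34.5 kcal/mol reaction energy in electronic energy between the minima at the two ends of the path at B3LYP-D3(BJ)/def2-SVP in the gas phase. The same path has a -44.4 kcal/mol reaction energy in electronic energy between the minima at the two ends of the path at ωB97M-V/def2-TZVP//B3LYP-D3(BJ)/def2-SVP in the gas phase. The two sides show a -58.7 kcal/mol reaction energy in electronic energy between the separate, relaxed molecules of the two sides at ωB97M-V/def2-TZVP//B3LYP-D3(BJ)/def2-SVP in the gas phase. The blind forecast of -38.0 kcal/mol for the reaction energy in electronic energy between the separate, relaxed molecules of the two sides at ωB97M-V/def2-TZVP//B3LYP-D3(BJ)/def2-SVP in the gas phase was 20.7 kcal/mol too high.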